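Two bonds have to be made in `C[C:2]1=[N+:8]([O-:4])CCC1.C[C:6]#[C:3]CC#N>>C[C@@:2]12CCC[N:8]1[O:4][C:3](CC#N)=[C:6]2C`: C2-C6 and O4-C3. No drawn bond breaks outright. C2-N8 drops to a single bond. C6-C3 is a triple bond on the left and a double bond on the right. The step drawn here, read from left to right, is a 1,3-dipolar cycloaddition of a nitrone to an alkyne.

Reading the partners off the drawing: in `C[C:2]1=[N+:8]([O-:4])CCC1` the ring has five atoms, namely C2, N8 and three methylene groups. C2 carries a methyl group and N8 carries O4, with a formal plus on N8 and a formal minus on O4. In `C[C:6]#[C:3]CC#N` C6 carries a methyl group, and C3 carries a methylene group with the cyano group on it. So the ring carbon pairs with the methyl-bearing alkyne carbon, and the oxygen pairs with the other alkyne carbon. The product `C[C:6]1=[C:3](CC#N)[O:4][N:8]2CCC[C@@:2]12C` has a new ring of five atoms, made up of C2, C6, C3, O4 and N8, and it shares C2 and N8 with the old ring. C2 is now a stereocentre, bonded to its methyl group, C6, N8 and a ring methylene group.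

At the saddle point the reacting atoms form a ring of five atoms. That saddle point and the minima on both sides were optimised at B3LYP-D3(BJ)/def2-SVP in gas phase; every other level here is a single point on those structures. Open questions for me: how high is the saddle point over the separated molecules, and how far does that number differ from level to level?

Convention for these notes: energies are given in electronic energy at B3LYP-D3(BJ)/def2-SVP in the gas phase and a barrier is counted from the separated molecules, unless something else is named.

Shifts come next, one single-point level at a time. Set against B3LYP-D3(BJ)/def2-SVP, M06-2X/6-31G(d)//B3LYP-D3(BJ)/def2-SVP raises the barrier, counted from the separated molecules, by 1.9 kcal/mol; both barriers are in electronic energy in the gas phase. On to the next functional, with a new basis set as well: set against B3LYP-D3(BJ)/def2-SVP, PBE0-D3(BJ)/def2-TZVP//B3LYP-D3(BJ)/def2-SVP raises the barrier, counted from the separated molecules, by 3.5 kcal/mol; both barriers are in electronic energy in the gas phase. The remaining level gives one more shift: set against B3LYP-D3(BJ)/def2-SVP, ωB97M-V/def2-TZVP//B3LYP-D3(BJ)/def2-SVP raises the barrier, counted from the separated molecules, by 4.4 kcal/mol; both barriers are in electronic energy in the gas phase.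

Now the barriers themselves, in the same order of levels, with the geometry's own level at the head. For making C2-C6 and O4-C3, the calculation has a barrier of 8.5 kcal/mol at B3LYP-D3(BJ)/def2-SVP in the gas phase, in electronic energy, above the separated molecules. The opening single point gives a barrier of 10.4 kcal/mol at M06-2X/6-31G(d)//B3LYP-D3(BJ)/def2-SVP in the gas phase, in electronic energy, above the separated molecules. The second single point gives a barrier of 12.0 kcal/mol at PBE0-D3(BJ)/def2-TZVP//B3LYP-D3(BJ)/def2-SVP in the gas phase, in electronic energy, above the separated molecules. The third gives a barrier of 12.9 kcal/mol at ωB97M-V/def2-TZVP//B3LYP-D3(BJ)/def2-SVP in the gas phase, in electronic energy, above the separated molecules.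

What about the two ends of the step, and how far do they differ from level to level? The geometry's own level has a -45.5 kcal/mol reaction energy at B3LYP-D3(BJ)/def2-SVP in the gas phase, in electronic energy, between the separate, relaxed molecules of the two sides. The opening single point has a -51.8 kcal/mol reaction energy at M06-2X/6-31G(d)//B3LYP-D3(BJ)/def2-SVP in the gas phase, in electronic energy, between the separate, relaxed molecules of the two sides. The second has a -46.7 kcal/mol reaction energy at PBE0-D3(BJ)/def2-TZVP//B3LYP-D3(BJ)/def2-SVP in the gas phase, in electronic energy, between the separate, relaxed molecules of the two sides. The third has a -48.0 kcal/mol reaction energy at ωB97M-V/def2-TZVP//B3LYP-D3(BJ)/def2-SVP in the gas phase, in electronic energy, between the separate, relaxed molecules of the two sides.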